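In the reaction `O=[C:7]1[CH2:1][C@H:3]2N[C@@H:4]12>>O=[C:7]=[CH:4]N[CH:3]=[CH2:1]`, a carbonyl group sits on C7, and a nitrogen bearing one hydrogen stands on both C3 and C4. A class here gathers steps in which the same bonds change; in this step two carbon-carbon bonds break and two carbon-carbon single bonds become double bonds; its fellow members are steps that start from one molecule, from two public data sets, recomputed here. The class takes in which changing bonds share an atom and leaves out all else in a structure; in size the members go up to 10 non-hydrogen atoms. The reactant is a fused bicyclic ketone, a cyclobutanone ring sharing one carbon-carbon bond with an aziridine ring. C1 is a methylene group between the carbonyl carbon C7 and C3, while C3 and C4 each carry one hydrogen, and C4 is bonded directly to C7. Beyond these hydrogens, the nitrogen and the carbonyl oxygen, the four reacting carbons carry no further group. C3 and C4 are the two stereocentres of the reactant. The bond C7-C1 breaks, and C3-C4 breaks as well, which opens both rings. The bond C7-C4 rises to a double bond, and C1-C3 rises to a double bond. At the saddle point the reacting atoms form a ring of four atoms. New in the open-chain product are a ketene unit, with C7 double-bonded to oxygen and to C4, and a vinyl group on the nitrogen, with C1 as its terminal methylene and C3 bearing one hydrogen. Geometries from B3LYP-D3(BJ)/def2-SVP; on them electronic energies in the gas phase, barriers from the minimum at the reactant end of the path. This step's barrier is 23.6 kcal/mol at B3LYP/def2-SVP and 23.3 kcal/mol at B3LYP-D3(BJ)/def2-SVP: it moves by -0.3 kcal/mol. The 67 steps of its class computed alike show -0.5 kcal/mol in the median for that change, eight of ten between -1.0 kcal/mol and -0.1 kcal/mol: this step lies inside that span. The class's median move is small, -0.5 kcal/mol, so it is the allowance that counts; take the barrier at B3LYP/def2-SVP of a next step computed alike and add the median of its class; the barrier at B3LYP-D3(BJ)/def2-SVP should lie within 0.5 kcal/mol of that: it held in eight of ten or more of these steps. With nothing added this step's barriers at B3LYP/def2-SVP and at B3LYP-D3(BJ)/def2-SVP lie 0.3 kcal/mol apart; once the median is added the distance is 0.2 kcal/mol (the sum: 23.1 kcal/mol): within the allowance. This step is itself among the 67 steps counted.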